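How high is the barrier for this step, and what does its transition state look like: `CC1(C)[C@H](C(=O)OCc2ccc(C(=O)[O-])cc2)N2C(=O)[C@H](NC(=O)C(F)(F)F)[C@@H]2[S@@+:1]1[O-:6].C([CH2:4][Br:5])=C>>C=C[CH2:4][O:6][S@+:1]1[C@H]2[C@@H](NC(=O)C(F)(F)F)C(=O)N2[C@@H](C(=O)OCc2ccc(C(=O)[O-])cc2)C1(C)C.[Br-:5]`?

Let us begin with the bonds as drawn: O6-C4 forms and C4-Br5 breaks. The step is a substitution of halide by an anion. Now look at the atoms involved. O6 bears the formal negative charge and sits on S1, which bears the formal positive charge. C4 is a methylene carbon with a vinyl group on one side and Br5 on the other. In the product, O6 stands between S1 and C4, and Br5 is a bromide ion. The substrate also has a four-membered ring fused to a five-membered ring, an amide group carrying a trifluoromethyl group, and an ester whose benzene ring carries a carboxylate.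

How long are O6-C4 and C4-Br5 in the transition structure? For comparison, the calculation shows C4-Br5 at 1.96 Å at the reactant end of the path. The saddle point shows 1.75 Å for O6-C4 and 2.74 Å for C4-Br5 at the saddle. On the product side there is O6-C4 at 1.47 Å at the path's end.

Lengths are one measure, and bond orders are another. Here, Wiberg bond orders and charges stem from GFN2-xTB. What are the bond orders at the transition state? The two bonds to C4 carry a bond order of 0.48 for O6-C4 in the transition structure and a bond order of 0.30 for C4-Br5. S1-O6, drawn as a single bond on both sides, carries a bond order of 1.49 for S1-O6.

Which partner gives charge to which? The substrate has given up charge at the saddle point, and the allyl bromide has taken up charge at the transition state.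

That leaves the height of the step. The coordinates and energies were obtained with OrbMol v2, which is a neural network potential. For the climb, the zero is the two partners' complex, in gas-phase electronic energy, except where stated. This step comes out with a barrier of 36.9 kcal/mol. The path started from one initial conformer. The potential stands in for ωB97M-V in def2-TZVPD.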